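`C/[C:6](C1CC1)=[S+:3]\[O-:2].COC(=O)[CH:5]=[CH2:8]>>COC(=O)[C@@H:5]1[O:2][S:3][C@:6](C)(C2CC2)[CH2:8]1`

`COC/[C:6](C)=[S+:3]/[O-:2].COC(=O)[CH:5]=[CH2:8]>>COC[C@@:6]1(C)[S:3][O:2][C@@H:5](C(=O)OC)[CH2:8]1`

The two reactions shown share their class: either one, taken from left to right as drawn, is a 1,3-dipolar cycloaddition of a sulfine (a thiocarbonyl oxide) to an alkene.

Both reactions take the same alkene on the left-hand side, with a terminal methylene carbon C8 doubly bonded to C5, and C5 carrying the methoxycarbonyl group. Both also take a sulfine in which C6 is doubly bonded to S3, S3 bears a formal positive charge, and the attached O2 bears a formal negative charge; C6 carries a methyl group in each case. On the right-hand side of each reaction stands one molecule, a saturated ring of five atoms running C5, O2, S3, C6, C8 and back to C5, with no formal charges. This ring holds two bonds that the left-hand side lacks: C6-C8 forms, linking the sulfine carbon to the methylene end of the alkene, and O2-C5 forms, linking the sulfine oxygen to the ester-bearing carbon. No bond is lost outright: C6-S3 drops to a single bond and C8-C5 drops to a single bond. The changed group stands on C6, an atom whose bonds change, on both sides of each reaction: in the cyclopropyl member C6 carries a cyclopropyl ring through one of its carbons, in the methoxymethyl member a methylene carbon bearing a methoxy group.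

Structures are not part of the comparison: reactants and products are those of B3LYP-D3(BJ)/def2-SVP, and so are the harmonic frequencies; right-hand side less left-hand side, taken between the separate, relaxed molecules of the two sides: that is either member's reaction energy; which member has the lower, that is the more negative, reaction energy is said only for differences above 1.0 kcal/mol; what is compared throughout is the reaction energy at B3LYP-D3(BJ)/def2-SVP in the gas phase; the conditions behind a free energy are an ideal gas at 1 atm for each molecule, and 298.15 K; a product that is one molecule has less free motion than the two reactants had, and only the free energy counts that loss of entropy.

The cyclopropyl member has a reaction energy of -37.6 kcal/mol in electronic energy, the methoxymethyl member one of -38.8 kcal/mol: the methoxymethyl member is lower in reaction energy by 1.2 kcal/mol.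

In free energy the cyclopropyl member shows a reaction energy of -18.7 kcal/mol, the methoxymethyl member one of -20.4 kcal/mol; the two differ by 1.7 kcal/mol, with the methoxymethyl member the lower.

The difference, the methoxymethyl member's reaction energy less the cyclopropyl member's, is itself a reaction energy: that of a formal exchange, the methoxymethyl member's reaction run forwards and the cyclopropyl member's run backwards.

From electronic energy to free energy, +18.9 kcal/mol is the shift of the cyclopropyl member's reaction energy and +18.4 kcal/mol that of the methoxymethyl member's: the difference goes from -1.2 kcal/mol to -1.7 kcal/mol, a change of 0.5 kcal/mol.

From 376 reactions of this class 480 pairs were formed and counted: signs aside, the median is 18.6 kcal/mol for a reaction energy's shift and 0.5 kcal/mol for a difference's change, and 1.0 kcal/mol bounds the change in eight pairs out of ten; a lower member is named in electronic energy in 374 pairs; in free energy that member stays lower in 337, gives way in none, and the call is too close in 37; this pair was itself counted.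

Looking ahead to the next pair of this class, carry the difference in electronic energy over unchanged; eight times out of ten the difference in free energy lies within 1.0 kcal/mol of that; the lower member stays the lower in 337 of 374 pairs that can be ranked; for a single reaction energy the median shift is 18.6 kcal/mol, two times the difference's 0.5 kcal/mol or more; whether the harmonic treatment is right in itself, these counts do not say.

For this pair the rule is off by 0.5 kcal/mol, a miss within the 1.0 kcal/mol that covers eight pairs in ten; and the methoxymethyl member keeps the lower reaction energy from electronic energy to free energy.

How often such an estimate holds was counted on some computed cases of the class; for further cases it may hold less often.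

Oxidised sulfur needs a larger basis than def2-SVP. On the same geometries the more reliable ωB97M-V/def2-TZVP gives electronic reaction energies of -30.4 kcal/mol for the cyclopropyl member and -31.3 kcal/mol for the methoxymethyl member.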